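B: How high is the barrier of this step?

A: Take it from the drawing: `N(c1[c:4]cc(N/C(N)=N/[H])c(OCc2ccc(cc2)C(F)(F)F)c1)(C(c1cc(C(F)(F)F)cc(c1)C(F)(F)F)=O)C[CH:3]=[CH2:7]>>N(/C(N)=N/[H])c1c[c:4]2[CH2:7][CH:3]CN(c2cc1OCc1ccc(C(F)(F)F)cc1)C(c1cc(C(F)(F)F)cc(C(F)(F)F)c1)=O`

B: What changes between the two sides?

A: As drawn, the step is an attack of an aryl radical on an allyl group that makes a six-membered ring. One bond forms, C7-C4. C7-C3 drops to a single bond, and the product carries its radical centre on C3.

B: What sits around those atoms?

A: C4 is the radical carbon of the ring, next to the ring carbon that bears the amide nitrogen. That nitrogen also bears the allyl group, whose alkene carbons are C3 and C7, with C7 at the terminus. Its carbonyl side is a benzoyl group with two trifluoromethyl groups. The ring of C4 also bears a benzyl ether oxygen and a guanidine group.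

B: How long is the forming bond at the transition state, and what does C7-C3 look like there?

A: The computed saddle point has C7-C4 of length 2.37 Å in the transition structure and C7-C3 at 1.34 Å at the transition state.

B: And on the two sides of the arrow?

A: The alkene unit has C7-C3 at 1.32 Å at the reactant end. The closed ring has a C7-C3 distance of 1.49 Å at the path's end and C7-C4 at 1.51 Å at the product end of the path.

B: Now the energies.

A: For these, the zero is the minimum on the reactant side, in gas-phase free energy (Grimme's treatment of low modes, 1 atm and 298 K). The origin of the coordinates and energies is a neural network potential, OrbMol v2. The ring closure has a 5.0 kcal/mol barrier. The path was followed from a single initial conformer.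

B: And where does the step stop?

A: The calculation places it at a reaction energy of -38.8 kcal/mol from one end of the path to the other. The potential imitates ωB97M-V in def2-TZVPD.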